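Student: What happens to propene and this formyl hydrazine in the step, and how far does its barrier depend on the kind of calculation?

Tutor: Start with the drawing, `C[CH:3]=[CH2:2].N[NH:1][CH:9]=O>>C[C@H:3]([CH:9]=O)[CH2:2][NH:1]N`: C3 carries a methyl group and one hydrogen, C2 is a methylene end, N1 carries one hydrogen and an amino group, and C9 is a formyl carbon with its oxygen and one hydrogen. A carbon-carbon bond forms, a carbon-nitrogen bond forms, a carbon-nitrogen bond breaks and a carbon-carbon double bond becomes a single bond: this pattern the step shares with the other members of its class, steps that start from two molecules, all from a public data set, all recomputed alike. The class takes in which changing bonds share an atom and leaves out all else in a structure; in size the members go up to 10 non-hydrogen atoms.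

Propene brings C3 and C2, joined by the double bond. The other molecule brings N1 and C9, joined by its amide bond. C3-C9 forms, linking the formyl carbon to the methyl-bearing end of the double bond. C2-N1 forms at the methylene end. N1-C9 breaks, and C3-C2 drops to a single bond. At the saddle point, the reacting atoms C3, C2, N1 and C9 form a ring of four atoms. In the product, C3 is a stereocentre that bears the formyl group through the new C3-C9 bond, and N1 bears the methylene carbon C2 in place of the formyl group.

Both barriers are electronic energies in the gas phase, counted from the separated molecules, on geometries from B3LYP-D3(BJ)/def2-SVP. This step's barrier is 50.6 kcal/mol at B3LYP-D3(BJ)/def2-SVP and 54.7 kcal/mol at ωB97M-V/def2-TZVP: it moves by +4.1 kcal/mol. Its class, 217 steps computed alike, has a median of +3.7 kcal/mol for that change, with eight of ten from +2.1 kcal/mol to +5.5 kcal/mol: this step lies inside that span. For a next step computed alike expect the barrier at ωB97M-V/def2-TZVP within 1.8 kcal/mol of its barrier at B3LYP-D3(BJ)/def2-SVP plus the class's median: in the class itself that held for eight of ten or more of the steps. Two distances for this step: 4.1 kcal/mol between its barriers at B3LYP-D3(BJ)/def2-SVP and at ωB97M-V/def2-TZVP as they stand, 0.4 kcal/mol once the median is added (54.3 kcal/mol): the latter is within the allowance. The 217 steps counted include this step.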